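In `Br[c:6]1nc[cH:4][n:3][n:2]1.c1ccc(CC[C:1]#[CH:9])cc1>>Br[c:6]1nc[cH:4][cH:9][c:1]1CCc1ccccc1.[N:3]#[N:2]`, the bonds C6-C1 and C4-C9 have to be made, and the bonds C6-N2 and N3-C4 have to be broken. The step drawn here, read from left to right, is a Diels-Alder reaction of a triazine or pyridazine with an alkyne in which dinitrogen leaves in the same kinetic step. From the saddle point the path followed at this level leads down to the aromatic ring and dinitrogen and passes the bicyclic adduct's geometry without stopping at a minimum. On the left stands `Br[c:6]1nc[cH:4][n:3][n:2]1`, a bromotriazine: a six-membered ring of three carbon atoms and three nitrogen atoms. Its two reacting carbons lie across the ring from each other: C6 carries the bromine atom and is bonded to N2, and C4 carries a hydrogen atom and is bonded to N3. N2 and N3 are neighbours in the ring and carry no substituent. A third ring nitrogen, unlabelled, is bonded to C6, and an unlabelled ring carbon with its hydrogen atom links that nitrogen to C4. Its partner, `[CH:9]#[C:1]CCc1ccccc1`, is a terminal alkyne. C1 and C9 are the two carbons of the triple bond: C9 carries a hydrogen atom, and C1 carries a chain of two methylene groups that ends in a phenyl ring. On the product side, `[N:3]#[N:2]` is dinitrogen, and it holds N3 and N2 joined by a triple bond. The other product, `Br[c:6]1nc[cH:4][cH:9][c:1]1CCc1ccccc1`, is a pyridine, a six-membered ring with one nitrogen atom and five carbon atoms. In this ring C1 and C9 stand where N2 and N3 stood in the triazine, between C6 and C4. The bromine atom and the chain of two methylene groups stand on neighbouring ring atoms, C6 and C1. C1-C9, the triple bond of the alkyne, is a ring bond in the pyridine. Both levels are run on one set of geometries, from B3LYP-D3(BJ)/def2-SVP; by reaction energy is meant the difference between the separate, relaxed molecules of the two sides; the energies are electronic, in the gas phase. The reaction energy of this step is -104.3 kcal/mol at M06-2X/def2-TZVP, -105.7 kcal/mol at ωB97M-V/def2-TZVP: a shift of -1.4 kcal/mol. For this class (296 counted steps), the median shift is -1.4 kcal/mol, with eight of ten between -1.8 kcal/mol and -0.9 kcal/mol; this step, one of those counted, lies inside that span. As to a further step of the class, the class's rule gives that step's reaction energy at ωB97M-V/def2-TZVP as the one at M06-2X/def2-TZVP less 1.4 kcal/mol, usually to within 0.5 kcal/mol, as far as that span reaches from the median; the margin is on the shift between the two levels alone, not on how accurate either level is. Worked on this step, -104.3 kcal/mol less 1.4 kcal/mol makes -105.7 kcal/mol: the value at ωB97M-V/def2-TZVP, to the tenth; if the 1.4 kcal/mol is left out, the gap comes to 1.4 kcal/mol.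

How often such an estimate holds was counted on some computed cases of the class; for further cases it may hold less often.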